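A: The forecaster thought at once of the small ring in the product. It reasoned that a three-membered ring with a hydroxyl and an acetoxy group on one carbon should make the step strongly uphill.

B: Let me put the structures down before we go on. The reactant is `C[C:6](=O)[CH:9](C)O[C:7](O)=[O:4]` and the product is `C[C:6](=O)[O:4][C:7]1(O)O[CH:9]1C`. Set side by side, the two drawings show that C9-C6 breaks, C6-O4 forms and C9-C7 forms. In the same comparison C7-O4 drops to a single bond. At the saddle point the reacting atoms C6, C9, C7 and O4 form a ring of four atoms. What did the forecaster make of the uphill step?

A: The forecaster inferred from it a late transition state. It reasoned that the forming bonds would be well advanced there and that the breaking bond would be stretched far. It expected a short distance for C6-O4 as it forms. It expected a long distance for C9-C6 as it breaks.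

B: And how did it arrive at a barrier?

A: The forecaster argued that cutting a carbon-carbon bond to an acyl carbon should be costly. It reasoned that the carbonate carbonyl would have to give up its double-bond character and that three bonds would reorganise with little stabilising conjugation. It reasoned that the only relief would be the bridging oxygen, which would keep C9 and C7 near each other. From these costs it guessed its barrier.

B: Then let us turn to the calculation and say whose numbers these are. The RGD1 data set reports no path followed from this saddle point at a DFT level; it assigned the saddle point to this reaction with a trained classifier. The saddle point and the energies are the set's: electronic energies at B3LYP-D3/TZVP in the gas phase, each side as the set optimised it. Ours, at B3LYP-D3(BJ)/def2-SVP on the set's geometries, are the bond orders (Wiberg, IAO basis) and the IAO charges. Which distance do you want to look at?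

A: The bond between the acetyl carbon and the carbinol carbon. The optimised saddle point has a C9-C6 distance of 2.20 Å at the transition state. The forecast of 2.15 Å for C9-C6 was 0.05 Å too short, which counts as a hit.

B: And the contact of the acetyl carbon with the carbonate oxygen?

A: There the structure shows a C6-O4 distance of 1.59 Å. On this distance: the forecast of 1.95 Å for C6-O4 was 0.36 Å too long.

B: That leaves the bond that closes the small ring.

A: It appears as a C9-C7 distance of 1.88 Å.

B: Lengths are one measure. What do the bond orders say about the same picture?

A: The calculation finds C9-C6 with a bond order of 0.31, C6-O4 with a bond order of 0.62 and C9-C7 with a bond order of 0.36. The carbonate carbonyl appears as C7-O4 with a bond order of 1.17.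

B: How far has each bond come between its value in the reactant and its value in the product?

A: C9-C6 has made 68% of its change in bond order at the transition state, C6-O4 has made 59% of its change in bond order, and C9-C7 has made 38% of its change in bond order. Of the two bonds at C9: at the transition state, C9-C6 is further along than C9-C7.

B: And over all three?

A: The three forming and breaking bonds have made 55% of their change in bond order on average at the transition state. As to where the saddle point lies between the two sides: the blind forecast that the transition state would be late does not hold: the saddle point is central.

B: Now the energies. What does the product side cost?

A: The computed energies give a reaction energy that comes to 28.1 kcal/mol. For the back reaction there is a 56.6 kcal/mol reverse barrier above the product.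

B: And the forward direction?

A: It has a barrier above the reactant that comes to 84.7 kcal/mol. The blind forecast of 55.0 kcal/mol for the barrier was 29.7 kcal/mol too low.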